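The step drawn as `O[CH2:8]/[N:5]=[CH:7]\[CH3:6]>>O[CH:8]=[N+:5]=[CH-:7].[CH4:6]` makes one new bond: C6-H8 forms. Two bonds are lost: C6-C7 breaks, and C8-H8 breaks. By its class are meant the steps of two public data sets, computed anew, that share its pattern of bonds formed, broken and changed in order between the same elements.

The reactant, `[CH3:6]/[CH:7]=[N:5]\[CH2:8]O`, is a single neutral molecule, an imine, and the step splits it into two molecules. Its chain runs from the methyl carbon C6 through C7 and N5 to C8. C7 and N5 are joined by the one double bond of the molecule. C7 carries the methyl group and one hydrogen. N5 carries no hydrogen, and its two neighbours are C7 and C8. C8 is a saturated carbon with four substituents: N5, a hydroxyl group, the hydrogen H8 and a second hydrogen. The hydroxyl group takes part in none of the bond changes, and its oxygen stays on C8 with its own hydrogen across the arrow.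

The hydrogen H8 starts on C8 and ends on C6, and these two carbons stand three bonds apart in the reactant, linked through N5 and C7. In the same step C6 parts from C7 and takes up H8, leaving as methane, `C`, with H8 as its fourth hydrogen. The other product is `[CH-:7]=[N+:5]=[CH:8]O`. C8-N5 rises to a double bond, and the imine double bond remains in place, so N5 now stands between two double bonds and bears a formal positive charge. C7 has lost its methyl group, keeps one hydrogen and bears a formal negative charge. C8 now bears the hydroxyl group and one hydrogen.

Barriers from the minimum at the reactant end of the path, in electronic energy, in the gas phase, on geometries optimised at B3LYP-D3(BJ)/def2-SVP. -0.5 kcal/mol: by so much this step's barrier moves from M06-2X/def2-TZVP, 94.8 kcal/mol, to ωB97M-V/def2-TZVP, 94.3 kcal/mol. Among the 79 steps of its class computed alike the median move is +0.4 kcal/mol; between -0.1 kcal/mol and +0.8 kcal/mol lie eight of ten: this step lies under the lower end of that span. A small median move, +0.4 kcal/mol: what counts on a next step of this class computed alike is the allowance, 0.5 kcal/mol around the barrier at M06-2X/def2-TZVP with the median added: it held in eight of ten or more of these steps. On this step itself 94.8 kcal/mol with the median added gives 95.2 kcal/mol, 0.9 kcal/mol from the 94.3 kcal/mol at ωB97M-V/def2-TZVP: outside that allowance; with nothing added the two barriers lie 0.5 kcal/mol apart; this step is itself among the 79 steps counted.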